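`C[C:6](Cl)=[C:4]=O.CC(C)C=[C:2]=[O:7]`

C6-C2 and C4-O7 are the two bonds to look for in this reaction: `C[C:6](Cl)=[C:4]=O.CC(C)C=[C:2]=[O:7]>>CC(C)/C=[C:2]1/[C@@:6](C)(Cl)[C:4](=O)[O:7]1`. As drawn, from left to right, this step is a [2+2] cycloaddition of two ketenes to a 4-alkylidene beta-lactone (the diketene type).

What are the two molecules? On the left stands a ketene whose end carbon, C6, carries a methyl group and a chlorine atom. C6 is doubly bonded to the central carbon C4, and C4 is doubly bonded to an oxygen atom that has no label. Its partner is also a ketene. There the central carbon is C2 and the oxygen is O7. C2 has a second double bond, to an unlabelled carbon that bears one hydrogen and an isopropyl group.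

Which atoms of each molecule take part? Two from each: C6 and C4 from the chlorine-bearing ketene, C2 and O7 from the isopropyl-bearing one. C6 bonds to C2, so a new carbon-carbon bond joins the two molecules. C4 bonds to O7, a new carbon-oxygen bond. So two bonds form, and what gives way? No bond breaks outright. C6-C4 drops to a single bond, and C2-O7 drops to a single bond. The double bond from C4 to its unlabelled oxygen is drawn on both sides of the arrow, and so is the double bond from C2 to the carbon with the isopropyl group.

What is new in the product? A ring of four atoms, three carbons and one oxygen, closed through C2, C6, C4 and O7. C6 now bears four different groups: methyl, chlorine, C2 and C4. C4 is now a carbonyl carbon with O7 as its ring oxygen, and C2 carries the double bond that lies outside the ring.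

Counted from the separated molecules; in this class two molecules meet at the saddle point; all at B3LYP-D3(BJ)/def2-SVP, geometries and harmonic frequencies too, as ideal gases at 298.15 K and 1 atm each. The Gibbs free energy of activation is the electronic barrier plus the changes in zero-point energy and thermal enthalpy, plus the entropy term, which is minus the temperature times the change in entropy. 14.8 kcal/mol in electronic energy, 28.1 kcal/mol in free energy: a correction of +13.3 kcal/mol. The entropy term alone comes to +13.0 kcal/mol: at the saddle point two molecules move as one unit, and free motion has turned into vibration. Four in five of 272 counted reactions of the class show a correction from +13.1 kcal/mol to +14.9 kcal/mol, median +14.0 kcal/mol; here it lies inside that range. Adding 14.0 kcal/mol to the electronic barrier of each of these reactions gave the one in free energy to within 0.9 kcal/mol in at least four cases in five: the margin to keep. Here: 28.8 kcal/mol by the sum, 28.1 kcal/mol by the calculation: 0.7 kcal/mol apart, inside the margin.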